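Student: My notes give several barriers for one saddle point, so how high is the barrier of this step?

Tutor: Look at the step as drawn: `c1(F)ccc(cc1)Cn1c(=O)c2[n:8]cccc2oc1=O.c1c(ccc(c1)F)[CH2:7][Br:9]>>c1(oc2ccc[n+:8]([CH2:7]c3ccc(F)cc3)c2c(=O)n1Cc1ccc(F)cc1)=O.[Br-:9]`. In the substrate, N8 is a ring nitrogen; one neighbouring ring carbon bears a hydrogen, and the other is a fusion carbon that carries a ring carbonyl group. In the fluorobenzyl bromide, C7 is a methylene group bonded to Br9 and to a fluorophenyl ring. Between the two sides of the reaction, N8-C7 forms and C7-Br9 breaks. The product carries a positive formal charge on N8, beside bromide. The step is a displacement of halide from an alkyl halide by the ring nitrogen of a pyridine-type ring.

How high does the saddle point stand, in which kind of energy, and counted from what? We need one setting before any figure. The zero is the separate molecules, with gas-phase electronic energy, if nothing else is said. The origin of both geometries and energies is OrbMol v2, which is a neural network potential. The step as drawn has a barrier that comes to 31.7 kcal/mol in electronic energy above the isolated molecules. The path began from a single initial conformer.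

Now change the kind of energy, going from the bare electronic energy to free energy with low modes after Grimme. That treatment places each vibration between an oscillator and a free rotor, closer to the rotor the softer the vibration. For this saddle point the computation finds a barrier that comes to 46.3 kcal/mol in free energy (Grimme's treatment of low modes, 298 K, 1 atm) above the isolated molecules. In free energy, the barrier counted from the isolated molecules stands 14.6 kcal/mol higher than in electronic energy.

Next comes the zero of the count. Two partners can be counted from the isolated molecules, or from the pair they form, which is a minimum of its own. What does the count give if it opens at that pair? The electronic figure there is a barrier that comes to 42.2 kcal/mol in electronic energy above the partners' complex. The electronic barrier is 10.5 kcal/mol higher from the complex of the two partners than from the isolated molecules. With free energy as the kind, the same saddle point shows a barrier that comes to 42.9 kcal/mol in free energy above the partners' complex. The potential mimics ωB97M-V with def2-TZVPD.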